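`[H]/[O+]=[CH:6]\[C:8](=[CH2:1])[N:3]([CH2-:2])[NH2:9]`

Two bonds carry this step: C6-N9 forms and N9-N3 breaks. The starting material is `[H]/[O+]=[CH:6]\[C:8](=[CH2:1])[N:3]([CH2-:2])[NH2:9]`, and the product is `O[CH:6]([C:8](=[CH2:1])[N:3]=[CH2:2])[NH2:9]`.

Read the structures as drawn. In the reactant N3 holds three partners: the vinylic carbon C8, the methylene carbon C2 with its formal negative charge, and the amino nitrogen N9. C8 also holds the terminal methylene C1 and the carbon C6, and C6 is double-bonded to a protonated oxygen that has the formal positive charge. In the product the amino group is attached to C6, which now has a hydroxyl group and the amino group side by side. The amino group has moved from N3 to C6, with C8 as the one atom between the two ends of the shift. In the drawing, C2-N3 rises to a double bond, and both formal charges are gone. The whole change is written as `[H]/[O+]=[CH:6]\[C:8](=[CH2:1])[N:3]([CH2-:2])[NH2:9]>>O[CH:6]([C:8](=[CH2:1])[N:3]=[CH2:2])[NH2:9]`.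

That leaves the questions a chemist wants settled about such a shift. Where do the atoms N9, C6 and N3 stand at the start of the stretch in which the bonds change, and what is the energy there? How high is the barrier, and where on the path does the top lie? Do the making and the breaking go hand in hand, or one after the other? And what does the molecule look like near the product end?

Some conventions are needed for the numbers: the level is B3LYP-D3(BJ)/def2-SVP in the gas phase and the energies are given in electronic energy, unless something else is named; a barrier is counted from the minimum at the reactant end of the path. Likewise, bond orders are Wiberg bond orders in the IAO basis.

Start at the reactant end and look at the distance between the amino nitrogen and its future carbon partner, and at the nitrogen-nitrogen link it still has. In the calculation, at 1% of the stretch of the path in which the bonds change the electronic energy at B3LYP-D3(BJ)/def2-SVP in the gas phase is 16.3 kcal/mol above the minimum at the reactant end of the path, with C6-N9 at 2.28 Å (bond order 0.15), N9-N3 at 1.39 Å (1.04).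

Now the top of the path. The computed profile has a barrier of 28.0 kcal/mol in electronic energy above the minimum at the reactant end of the path at B3LYP-D3(BJ)/def2-SVP in the gas phase. A single-point energy on the same geometries gives a barrier of 24.0 kcal/mol in electronic energy above the minimum at the reactant end of the path at ωB97M-V/def2-TZVP//B3LYP-D3(BJ)/def2-SVP in the gas phase. As for its position, the transition state lies at 40% of the stretch of the path in which the bonds change.

The next thing to ask is the sequence of the two events at N9. According to the bond orders, along the path N9-N3 lags behind C6-N9. In terms of the shape of the profile, the path has a single stage.

What remains is the product end. The things to look at there are again the same two contacts of N9, one to the carbon that now holds the hydroxyl group and one to the nitrogen it came from, along with the energy of the molecule. Close to the end, at 97% of the stretch of the path in which the bonds change the electronic energy at B3LYP-D3(BJ)/def2-SVP in the gas phase is 37.8 kcal/mol below the minimum at the reactant end of the path, with C6-N9 at 1.46 Å (bond order 0.99), N9-N3 at 2.11 Å (0.08).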